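`COc1cccc([C:7]2=[C:1](C(F)(F)F)[CH2:8][C:2](=[O:4])[CH2:5]2)c1>>COc1cccc([C:7]([C:1](C(F)(F)F)=[CH2:8])=[CH2:5])c1.[C-:2]#[O+:4]`

`N#CC[C:7]1=[C:1](C(F)(F)F)[CH2:8][C:2](=[O:4])[CH2:5]1>>N#CC[C:7]([C:1](C(F)(F)F)=[CH2:8])=[CH2:5].[C-:2]#[O+:4]`

The two reactions drawn here belong to one class: read from left to right, each is a cheletropic loss of carbon monoxide from a cyclic ketone to a diene.

The two structures differ in one group, the one on C7. In the 3-methoxyphenyl member that group is a benzene ring joined directly to C7, with a methoxy group on the ring carbon meta to that link; in the cyanomethyl member it is a methylene carbon joined to C7 and bearing a cyano group. Everything else is shared. Each molecule is a five-membered cyclic ketone whose ring runs C2, C8, C1, C7, C5 and back to C2. C2 is the carbonyl carbon, double-bonded to O4; C8 and C5 are the methylene carbons on either side of it; C1 and C7 are joined by the ring double bond, and C1 carries a trifluoromethyl group. Two bonds break, C8-C2 and C5-C2. C8-C1 rises to a double bond, C7-C5 rises to a double bond, and C1-C7 drops to a single bond. C2-O4 gains triple-bond character. C7 keeps all of its neighbours, so the changed group sits on an atom with no broken bond; that atom is next to C5, which parts from C2, and two bonds away from C2 itself. The products are carbon monoxide, made of C2 and O4, and an open-chain diene with methylene ends at C8 and C5.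

The two barriers have one kind of zero: the reactant at its lowest located minimum; the geometries come from the gas phase for both media; which barrier is the lower is said only for gaps over 1.0 kcal/mol; the kind of energy and the level stay the same throughout: electronic energy, at B3LYP-D3(BJ)/def2-SVP.

In the gas phase one finds a barrier of 55.9 kcal/mol for the 3-methoxyphenyl member and of 53.7 kcal/mol for the cyanomethyl member; between the two lies a gap of 2.2 kcal/mol, the cyanomethyl member being the lower.

The 3-methoxyphenyl member comes to a barrier of 57.0 kcal/mol in a conductor-like polarizable continuum model of toluene, the cyanomethyl member to one of 55.3 kcal/mol; between the two lies a gap of 1.7 kcal/mol, the cyanomethyl member being the lower.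

The barriers move by +1.1 kcal/mol for the 3-methoxyphenyl member and by +1.6 kcal/mol for the cyanomethyl member between the gas phase and the conductor-like model of toluene; with its sign, as the cyanomethyl member's barrier less the 3-methoxyphenyl member's, the gap reads -2.2 kcal/mol and then -1.7 kcal/mol: a move of 0.5 kcal/mol.

Across 320 counted pairs of 264 reactions in this class, a single barrier moves by a median of 1.1 kcal/mol, the gap of a pair by a median of 0.1 kcal/mol, signs left aside; eight of ten gaps keep within 0.3 kcal/mol; the order that is called in the gas phase, in 131 pairs, stands in the conductor-like model of toluene in 122, is turned round in none and is too close to call in 9; this pair is among those counted.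

Should a further pair of this class come up, the gap in the conductor-like model of toluene is estimated as the gap in the gas phase, plus or minus 0.3 kcal/mol in eight cases of ten; a barrier by itself moves by 1.1 kcal/mol in the median, at least twice as far as a gap (0.1 kcal/mol); how true the continuum model is lies outside these numbers.

Worked on this pair: a move of 0.5 kcal/mol, beyond the 0.3 kcal/mol that eight of ten keep; the pair's order holds: the cyanomethyl member has the lower barrier in the gas phase and in the conductor-like model of toluene.

How often such an estimate holds was counted on some computed cases of the class; for further cases it may hold less often.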